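In `[CH:6]#[N+:5][O-:7].FC(F)[C:2](C(F)(F)F)=[O:9]>>FC(F)[C@:2]1(C(F)(F)F)[O:7][N:5]=[CH:6][O:9]1`, are C6-O9 and O7-C2 the bonds to be made, and which bonds have to give way?

As drawn, from left to right, this step is a 1,3-dipolar cycloaddition of a nitrile oxide to a carbonyl group.

Yes, C6-O9 and O7-C2 are the two new bonds, and no bond breaks outright. Two multiple bonds give way instead. The triple bond C6-N5 becomes a double bond, and O9-C2 drops to a single bond. N5-O7 is drawn as a single bond on both sides of the arrow, and the drawing gives it no word of change.

Now look at what each molecule brings. The left one is the parent nitrile oxide, a chain of three heavy atoms. C6 carries one hydrogen and is otherwise bonded only to N5, N5 carries the formal positive charge, and O7 carries the formal negative charge. The right one is a ketone. C2 is its carbonyl carbon, double-bonded to O9, and its two remaining bonds go to a difluoromethyl group and a trifluoromethyl group. Neither of these groups has a bond that changes in this step.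

Read the pairing off the labels: the carbon end of the nitrile oxide, C6, meets the carbonyl oxygen O9, and the oxygen end, O7, meets the carbonyl carbon C2. At the saddle point the reacting atoms form a ring of five atoms.

The product holds a new ring of C2, O7, N5, C6 and O9, with no formal charges left. C2 now bears two ring oxygens and the two fluorinated groups, and it is drawn with one configuration. C6 keeps its hydrogen and now bears O9 beside its double bond to N5.

Geometries from B3LYP-D3(BJ)/def2-SVP; on them electronic energies in the gas phase, barriers from the separated molecules. This step's barrier reads 10.5 kcal/mol at B3LYP/def2-SVP and 5.6 kcal/mol at B3LYP-D3(BJ)/def2-SVP, a move by -4.9 kcal/mol. Its class, 47 steps computed alike, has a median of -5.5 kcal/mol for that change, with eight of ten from -6.6 kcal/mol to -4.8 kcal/mol: this step lies inside that span. The barrier at B3LYP/def2-SVP with the class's median added came within 1.1 kcal/mol of the barrier at B3LYP-D3(BJ)/def2-SVP in eight of ten or more of these steps: allow for as much on a next step of the class. On this step itself 10.5 kcal/mol with the median added gives 5.0 kcal/mol, 0.6 kcal/mol from the 5.6 kcal/mol at B3LYP-D3(BJ)/def2-SVP: within that allowance; with nothing added the two barriers lie 4.9 kcal/mol apart; this step is itself among the 47 steps counted.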